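What has to be made and what has to be broken in `FC(F)(F)c1cccc(/[CH:4]=[CH:6]\[CH2:5][N:1]=[N+:9]=[N-:3])c1>>FC(F)(F)c1cccc([C@H:4]([N:3]=[N+:9]=[N-:1])[CH:6]=[CH2:5])c1`? The bond N3-C4 has to form and the bond N1-C5 has to break. As drawn, from left to right, this step is a [3,3]-sigmatropic shift of an allylic azide (Winstein rearrangement). Read off the drawing, the azide chain is tied to C5 through N1, and its terminal nitrogen N3 is the atom that ends up on C4, the carbon that carries the benzene ring with its trifluoromethyl group. Between those two carbons stands C6. C5-C6 rises to a double bond. C6-C4 drops to a single bond.

What does a careful reader need to know here? How high does the saddle point stand above the reactant? And which number deserves the name barrier, when one saddle point can be quoted in several kinds of energy and from more than one zero? Each figure has to say what it counts and from where.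

What follows is electronic energy at ωB97M-V/def2-TZVP on geometries from B3LYP-D3(BJ)/def2-SVP in the gas phase, with each barrier counted from the reactant at its lowest located minimum, wherever nothing else is named. The step faces a 28.3 kcal/mol barrier at ωB97M-V/def2-TZVP//B3LYP-D3(BJ)/def2-SVP in the gas phase, in electronic energy, above the reactant at its lowest located minimum.

That bare electronic energy is only the bottom rung of a ladder. What happens once zero-point energy enters? The step then shows a 26.7 kcal/mol barrier at ωB97M-V/def2-TZVP//B3LYP-D3(BJ)/def2-SVP in the gas phase, in electronic energy with zero-point energy, above the reactant at its lowest located minimum.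

Enthalpy is the next rung. The enthalpy of activation is the difference in enthalpy between the saddle point and the reactant, the heat that has to be supplied at constant pressure to reach the saddle point. This kind of energy gives a 26.4 kcal/mol barrier at ωB97M-V/def2-TZVP//B3LYP-D3(BJ)/def2-SVP in the gas phase, in enthalpy, above the reactant at its lowest located minimum.

Free energy comes in more than one form, and each form needs asking about. With harmonic vibrations the step has a 27.4 kcal/mol barrier at ωB97M-V/def2-TZVP//B3LYP-D3(BJ)/def2-SVP in the gas phase, in free energy (harmonic, 1 atm), above the reactant at its lowest located minimum. Going from electronic energy to free energy (harmonic, 1 atm) at B3LYP-D3(BJ)/def2-SVP in the gas phase moves the barrier, counted from the reactant at its lowest located minimum, by 0.9 kcal/mol: the two values count as about the same. What becomes of the figure when the low modes are handled after Grimme? The step then has a 27.1 kcal/mol barrier at ωB97M-V/def2-TZVP//B3LYP-D3(BJ)/def2-SVP in the gas phase, in free energy (low modes after Grimme, 1 atm), above the reactant at its lowest located minimum. And what does the other standard state do? The harmonic treatment returns a 27.4 kcal/mol barrier at ωB97M-V/def2-TZVP//B3LYP-D3(BJ)/def2-SVP in the gas phase, in free energy (harmonic, 1 M), above the reactant at its lowest located minimum, and the Grimme treatment returns a 27.1 kcal/mol barrier at ωB97M-V/def2-TZVP//B3LYP-D3(BJ)/def2-SVP in the gas phase, in free energy (low modes after Grimme, 1 M), above the reactant at its lowest located minimum.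

From where does the count begin? Every figure so far starts at the reactant in its lowest minimum. The path itself ends on a minimum at its reactant side, and that minimum is a starting point of its own. Counted from there, the step shows a 28.3 kcal/mol barrier at ωB97M-V/def2-TZVP//B3LYP-D3(BJ)/def2-SVP in the gas phase, in electronic energy, above the minimum at the reactant end of the path.

Where does the step lead? The step has a 3.3 kcal/mol reaction energy at B3LYP-D3(BJ)/def2-SVP in the gas phase, in electronic energy, between the minima at the two ends of the path. The step also has a 1.9 kcal/mol reaction energy at ωB97M-V/def2-TZVP//B3LYP-D3(BJ)/def2-SVP in the gas phase, in electronic energy, between the minima at the two ends of the path.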